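How far along its path does the saddle point of this step lie, and where does that place the step among others of its class?

At the reactant end of the path, before any bond has started to change, the molecule is an open chain carrying a ketone and an aldehyde. The reaction as drawn is `O=C[C:6](/[CH:9]=[CH:8]\[CH:7]=[CH2:1])=[O:3]>>O=C[C:6]1=[CH:9][CH:8]=[CH:7][CH2:1][O:3]1`. The step drawn here, read from left to right, is a 6 pi electrocyclic ring closure.

Read along the reactant from its methylene end. C1 is a terminal carbon with two hydrogens and no other group, and it is double-bonded to C7. C7 is joined by a single bond to C8, C8 is double-bonded to C9, and C9 is joined by a single bond to C6. C6 is the ketone carbon, double-bonded to O3. The six atoms C1, C7, C8, C9, C6 and O3 make one chain of alternating bonds, three double and two single, with a carbon at one terminus and an oxygen at the other. C7, C8 and C9 each carry one hydrogen and nothing else. Across the double bond between C8 and C9, C7 and C6 are drawn cis. The sole substituent on the chain is a formyl group, and it stands on C6, which places the two carbonyl groups side by side.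

In the product the two termini are joined. C1-O3 forms, and it is the one new bond of the step. No bond breaks outright, and the other five changes are changes of order. C1-C7 drops to a single bond, C7-C8 rises to a double bond, C8-C9 drops to a single bond, C9-C6 rises to a double bond, and C6-O3 drops to a single bond.

The product is a six-membered ring of five carbons and one oxygen. C1 is now a methylene carbon bound to O3 and C7, and O3 is a ring oxygen between C1 and C6. The ring holds two double bonds, C7-C8 and C9-C6, with the single bond C8-C9 between them. The formyl group stands on C6 as before, its own carbon-oxygen double bond unchanged as drawn, and C6 is now a ring carbon next to the ring oxygen.

Energies are electronic, at B3LYP-D3(BJ)/def2-SVP in the gas phase, counted from the minimum at the reactant end of the path; how far a bond has come means the share made of its change in Wiberg bond order between the path's two ends. 15.0 kcal/mol up to the saddle point, -7.8 kcal/mol from end to end of the path. At the saddle point C1-O3 measures 2.00 Å (bond order 0.38). 37%: so far the forming bond has come at the saddle point; over 174 steps of the class, computed alike, the median is 40%, and the middle eight tenths run from 37% to 41%: this step lies at the lower edge of that span, within a point of its end. Of these steps the half with a reaction energy of -22.7 kcal/mol or under has its saddle points at a median of 41%, the other half at 39%: 2 points apart, the more downhill half the further along, but step by step the tie is weak (a correlation of -0.45 between reaction energy and progress; short of -0.50): in this class the two halves do not part clearly; this step is of the less downhill half. Three classes, computed alike and ordered by their median reaction energies, each with that median and, behind it, the median of how far the bonds have come at its saddle points: 120 steps of the kind a 1,3-dipolar cycloaddition of an azomethine imine to an alkene: -37.5 kcal/mol, 31%; this step's own class, 174 steps: -22.7 kcal/mol, 40%; 382 steps of the kind an azide-tetrazole ring closure: +0.9 kcal/mol, 36%. Eight of ten or more of the steps of this step's class keep within 3 points of its median; allow for as much on a next step of the class. At the more reliable ωB97M-V/def2-TZVP the median reaction energy for the azide-tetrazole ring closure would be about -5 kcal/mol in place of +0.9 kcal/mol, so over half of the steps counted for it are downhill, not uphill.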